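Look at the step as drawn, `C[C:2]([CH:5]=[CH2:6])=[CH2:9].C1CC[C:3](=[S:1])C1>>C[C:2]1=[CH:5][CH2:6][C:3]2(CCCC2)[S:1][CH2:9]1`, and start with the groups on and next to the reacting atoms. The step drawn here, read from left to right, is a hetero-Diels-Alder reaction of a diene with a thiocarbonyl compound. What is the diene here? It is `[CH2:6]=[CH:5][C:2](=[CH2:9])C`, a chain of four carbons in the sequence C9, C2, C5, C6, with a methyl group on C2 and one hydrogen on C5. C6 and C9 are both methylene ends, and the methyl group stands on the carbon next to C9. And its partner? It is `[S:1]=[C:3]1CCCC1`, cyclopentanethione, a five-membered ring of carbons in which C3 bears the sulfur atom S1 through a double bond. At C3 you find two ring methylene groups. What stands on the right? One molecule, `C[C:2]1=[CH:5][CH2:6][C:3]2(CCCC2)[S:1][CH2:9]1`. Which bonds are new? C6-C3 forms, joining a methylene end to the ring carbon, and C9-S1 forms, joining the other methylene end to sulfur. Which double bonds are gone? C3-S1, C2-C9 and C6-C5 each drop to a single bond, and C5-C2 rises to a double bond. The product holds a six-membered ring with one sulfur atom, and this ring shares the single carbon C3 with the five-membered ring. The methyl group stands on C2, at the new double bond. Each reaction energy is taken between the separate, relaxed molecules of the two sides; the geometries come from B3LYP-D3(BJ)/def2-SVP and stay the same at both levels; electronic energies in the gas phase are used throughout. For this step the calculation gives a reaction energy of -37.3 kcal/mol at M06-2X/def2-TZVP and of -39.1 kcal/mol at ωB97M-V/def2-TZVP, a shift of -1.8 kcal/mol. In this class, with 160 steps counted, shifts run from -4.3 kcal/mol to -1.4 kcal/mol in eight cases of ten, with a median of -2.8 kcal/mol; this step is not among those counted; it lies inside that span. On a further step of the class, the reaction energy at ωB97M-V/def2-TZVP is estimated as the one at M06-2X/def2-TZVP less 2.8 kcal/mol, allowing 1.5 kcal/mol (how far that span reaches from its median); such a margin covers the move from one level to the other and says nothing of the error left at the second; the margin, 1.5 kcal/mol, is more than half of the median's 2.8 kcal/mol: the rule tells which way the reaction energy shifts rather than by how much. On this step: -37.3 kcal/mol less 2.8 kcal/mol gives -40.1 kcal/mol; the value computed at ωB97M-V/def2-TZVP is -39.1 kcal/mol; the difference, 1.0 kcal/mol, is inside the margin; if the 2.8 kcal/mol is left out, the gap comes to 1.8 kcal/mol.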